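Start with what sits on the atoms that are about to react: `C/[CH:7]=[CH:8]/[CH:4]=[CH:3]/Cl.Clc1ccccc1[CH:9]=[O:2]>>C[C@@H:7]1[CH:8]=[CH:4][C@H:3](Cl)[C@H:9](c2ccccc2Cl)[O:2]1`. C3 carries a chlorine, and C7 at the other end of the diene carries a methyl group. What about the inner carbons? C4 and C8 carry hydrogen alone. C9 is the aldehyde carbon, bonded to O2, and it bears a chlorophenyl ring whose chlorine stands on the ring position next to the one attached to C9.

The step drawn here, read from left to right, is a hetero-Diels-Alder reaction of a diene with a heterodienophile.

Which bonds must change? C3-C9 forms and C7-O2 forms, so two new bonds close a six-membered ring of five carbons and one oxygen. C4-C8 rises to a double bond, while C3-C4 and C8-C7 each drop to a single bond. C9-O2 drops to a single bond as well.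

What would you say from the structures alone? The forecaster reasoned that an unactivated aldehyde would be a weak partner here. It expected neither the methyl group nor the chlorine on the diene to polarise the diene much toward the carbonyl. It expected the ring chlorine near C9 to push against the diene backbone and to make the barrier larger than a plain aldehyde would show. And the energy of the whole step? The forecaster reasoned that trading two pi bonds for two new single bonds in a six-membered ring should release energy. It expected the strong carbonyl pi bond and the lost conjugation to give some of that back.

So how high is the climb? The level is ωB97M-V/def2-TZVP//B3LYP-D3(BJ)/def2-SVP in the gas phase, the energies are given in electronic energy and a barrier is counted from the separated molecules, unless something else is named. You get a 22.4 kcal/mol barrier in electronic energy above the separated molecules at ωB97M-V/def2-TZVP//B3LYP-D3(BJ)/def2-SVP in the gas phase. As to the climb, the blind forecast of 30.0 kcal/mol for the barrier in electronic energy above the separated molecules at ωB97M-V/def2-TZVP//B3LYP-D3(BJ)/def2-SVP in the gas phase came out 7.6 kcal/mol too high.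

Now keep the same structures and change only the method. One set of structures, the saddle point and the minima on both sides as optimised at B3LYP-D3(BJ)/def2-SVP, gives a barrier in electronic energy above the separated molecules in the gas phase of 16.9 kcal/mol at B3LYP-D3(BJ)/def2-SVP, 29.8 kcal/mol at B3LYP/6-31G(d), 17.7 kcal/mol at B3LYP-D3(BJ)/6-31G(d), 15.3 kcal/mol at PBE0-D3(BJ)/def2-SVP and 22.4 kcal/mol at ωB97M-V/def2-TZVP. How far does each method sit from the one used for the geometries? Set against B3LYP-D3(BJ)/def2-SVP, B3LYP/6-31G(d)//B3LYP-D3(BJ)/def2-SVP raises the barrier, counted from the separated molecules, by 12.9 kcal/mol; both barriers are in electronic energy in the gas phase. Next, set against B3LYP-D3(BJ)/def2-SVP, B3LYP-D3(BJ)/6-31G(d)//B3LYP-D3(BJ)/def2-SVP moves the barrier, counted from the separated molecules, by 0.8 kcal/mol: the two values count as about the same; both barriers are in electronic energy in the gas phase. For the third method, set against B3LYP-D3(BJ)/def2-SVP, PBE0-D3(BJ)/def2-SVP//B3LYP-D3(BJ)/def2-SVP lowers the barrier, counted from the separated molecules, by 1.6 kcal/mol; both barriers are in electronic energy in the gas phase.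

Where does the step lead? The path ends with a -14.8 kcal/mol reaction energy in electronic energy between the minima at the two ends of the path at ωB97M-V/def2-TZVP//B3LYP-D3(BJ)/def2-SVP in the gas phase. A second value is a -10.2 kcal/mol reaction energy in electronic energy between the minima at the two ends of the path at B3LYP-D3(BJ)/def2-SVP in the gas phase. The step comes to a -27.8 kcal/mol reaction energy in electronic energy between the separate, relaxed molecules of the two sides at ωB97M-V/def2-TZVP//B3LYP-D3(BJ)/def2-SVP in the gas phase. The blind forecast of -14.0 kcal/mol for the reaction energy in electronic energy between the separate, relaxed molecules of the two sides at ωB97M-V/def2-TZVP//B3LYP-D3(BJ)/def2-SVP in the gas phase came out 13.8 kcal/mol too high.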